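`CC[S:6]([CH2:1][CH3:3])=[N:9]S(=O)(=O)c1ccco1`

Reading the drawing: S6 carries two ethyl groups and a double bond to N9, and N9 carries a sulfonyl group, whose sulfur is attached to a furan ring at the carbon next to the ring oxygen. As drawn, with labels on the reacting atoms, the reaction is `CC[S:6]([CH2:1][CH3:3])=[N:9]S(=O)(=O)c1ccco1>>[CH2:3]=[CH2:1].CC[S:6][NH:9]S(=O)(=O)c1ccco1`. As drawn, from left to right, this step is a syn elimination of a sulfilimine over five centres, the nitrogen taking the beta hydrogen, giving an alkene and a sulfenamide. One ethyl group holds the reacting carbons: C1 is its methylene carbon, bonded to S6, and C3 is its methyl carbon, which carries H3 and two further hydrogens. N9 bears no hydrogen in the reactant. In the step, H3-C3 breaks, H3-N9 forms and C1-S6 breaks, while C3-C1 rises to a double bond. New in the products: C1 and C3 make up the alkene, each bearing two hydrogens; S6 now bears one ethyl group and a single bond to N9; N9 now bears the former H3 beside the sulfonyl group. Both barriers count from the reactant at its lowest located minimum, at B3LYP-D3(BJ)/def2-SVP in the gas phase, with geometries and harmonic frequencies of that level; in this class one molecule passes through the saddle point. Vibrations keep half a quantum each even at absolute zero: the zero-point energy; its change on the way to the saddle point goes into the barrier. On this step a correction of -3.7 kcal/mol links the electronic barrier, 23.2 kcal/mol, to the barrier with zero-point energy, 19.5 kcal/mol. A median correction of -3.7 kcal/mol comes from 95 counted steps of the class; the range -3.9 kcal/mol to -3.5 kcal/mol covers four of five; the step told here lies inside that range. With only the electronic barrier of a further step in hand: take off 3.7 kcal/mol, keep 0.2 kcal/mol as margin; at least four of five counted steps lay inside. Applied here the rule yields 19.5 kcal/mol, the calculation 19.5 kcal/mol; that leaves 0.0 kcal/mol, which is inside the margin. With the geometries unchanged, a better level, ωB97M-V/def2-TZVP, gives this step an electronic barrier of 34.8 kcal/mol.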